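Question: how does the acetyl group of `[H]/N=C(/C=C(N)N)C(C)=O` travel along the carbon chain to give `CC(=O)C(N)(N)C=C=N`, where along the path does the transition state lie, and how high is the barrier?

The answer starts from the drawn structures. In the labelled reactant `[H]/[N:5]=[C:7](\[C:8](C)=O)[CH:4]=[C:9](N)N` the carbon C7 is doubly bonded to the nitrogen N5, which carries one hydrogen. C7 also carries the carbonyl carbon C8 of the acetyl group and the carbon C4, which has one hydrogen. C4 is doubly bonded to C9, and C9 bears two amino groups. In the labelled product `C[C:8](=O)[C:9](N)(N)[CH:4]=[C:7]=[NH:5]` the acetyl group stands on C9, which keeps both amino groups and now has four single bonds. The atoms C4, C7 and N5 are left as a chain of two cumulated double bonds. One bond forms and one bond breaks. C8-C9 is the new bond. C8-C7 is lost. C9-C4 drops to a single bond, and C7-C4 rises to a double bond. At the transition state the atoms C8, C7, C4 and C9 make a ring of four, and N5 stands outside it.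

What would one expect from the structures alone? The forecaster mistook C9 with its two amino groups for the nucleophilic end, which in this alkene is C4, and so pictured C9 attacking the carbonyl carbon C8. It reasoned that this attack should begin before the old link of C8 to C7 gives way, so that the path would run in two stages over a single barrier. The forecaster thought the product would be poorer in conjugation than the reactant, so that the step should be uphill and the transition state should be late. It argued that the ring of four and the lost conjugation should make the barrier high.

Now the path itself, from the reactant end to the product end. On the conventions, barriers are counted from the minimum at the reactant end of the path; unless something else is named they are given in electronic energy, in the gas phase, at B3LYP-D3(BJ)/def2-SVP; by bond order is meant the Wiberg bond order in the IAO basis, by charge the IAO charge. The thing to look at near the start is the distance from C8 to each of its two partners: at 1% of the stretch of the path in which the bonds change the electronic energy at B3LYP-D3(BJ)/def2-SVP in the gas phase is 30.0 kcal/mol above the minimum at the reactant end of the path, with C8-C9 at 2.42 Å (bond order 0.05), C8-C7 at 1.54 Å (0.91). The same two contacts are then looked at again close to the product end, where at 96% of that stretch the energy is 46.6 kcal/mol, with C8-C9 at 1.60 Å (bond order 0.86), C8-C7 at 2.28 Å (0.08).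

Where between these two points does the top of the path stand? In the calculation, the transition state lies at 57% of the stretch of the path in which the bonds change. On its position, the blind forecast that the transition state would be late does not hold: judged by how far the bond changes have come, the transition state is central.

Do the two bonds at C8 change one by one? C8-C9 is half changed at 55% of the stretch of the path in which the bonds change, and C8-C7 is half changed at 56% of that stretch. As to the sequence, the blind forecast that C8-C9 would change before C8-C7 along the path does not hold: along the path C8-C9 and C8-C7 change together. The forecast that the path would run in two stages does not hold: along the path the bonds change in one stage.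

How high is the top? The path has a barrier in electronic energy above the minimum at the reactant end of the path at B3LYP-D3(BJ)/def2-SVP in the gas phase that comes to 85.3 kcal/mol. A single-point energy on the same geometries yields a barrier in electronic energy above the minimum at the reactant end of the path at ωB97M-V/def2-TZVP//B3LYP-D3(BJ)/def2-SVP in the gas phase that comes to 85.7 kcal/mol. For the height, the blind forecast of 38.0 kcal/mol for the barrier in electronic energy above the minimum at the reactant end of the path at B3LYP-D3(BJ)/def2-SVP in the gas phase lies 47.3 kcal/mol under the calculated value.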